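Student: In this diene with a phenyl group and a trifluoromethyl group, which bonds change, and how high is the climb?

Tutor: Start with the drawing and read the groups off it: `FC(F)(F)[C:2]([CH2:7][C@@H:4](c1ccccc1)[CH:6]=[CH2:9])=[CH2:8]>>FC(F)(F)[C:2](=[CH2:7])[CH2:8][CH2:9]/[CH:6]=[CH:4]\c1ccccc1`. C4 carries the phenyl group and one hydrogen, and it is bonded to C6 and to C7. C2 carries the trifluoromethyl group, and it is bonded to C7 by a single bond and to C8 by a double bond. C6 is joined to the methylene end C9 by a double bond. C7 is the methylene carbon that links C2 to C4. So the chain runs C8, C2, C7, C4, C6, C9, with a double bond at each of its two ends and the single bond C4-C7 in its middle. The phenyl group sits on one end of that middle bond, and the trifluoromethyl group sits on C2, right next to the other end.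

Now compare the right-hand side. The new bond C9-C8 forms and C4-C7 breaks. C6-C4 rises to a double bond, and C4 keeps the phenyl group. C7-C2 rises to a double bond, and C2 keeps the trifluoromethyl group. C9-C6 drops to a single bond, and C2-C8 drops to a single bond.

The step drawn here, read from left to right, is a Cope rearrangement.

In the calculation the reacting atoms form a ring of six atoms at the transition state, and its shape is a boat.

What might one expect from the structures alone? The forecaster reasoned that the boat would cost extra energy. It reasoned that the phenyl group on C4 should trim the barrier, and that the trifluoromethyl group on C2 should add only a small penalty. The forecaster concluded that the barrier would come from weighing these three effects against each other. The forecaster expected the phenyl group to favour radical character at C4. It inferred that C4-C7 would change before C9-C8. It judged that the boat should keep the transition state central. It expected one concerted stage along the whole path.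

Now walk the path from the reactant end. What follows is electronic energy at B3LYP-D3(BJ)/def2-SVP in the gas phase wherever nothing else is named, with each barrier counted from the minimum at the reactant end of the path. Bond orders are Wiberg bond orders in the IAO basis and charges are IAO charges.

Where does the transition state lie? The transition state comes at 49% of the stretch of the path in which the bonds change. On its location, the blind forecast that the transition state would be central holds: judged by how far the bond changes have come, the transition state is central.

What is there to see in the molecule around this stage? Look at the forming bond and the breaking bond: at 50% of the stretch of the path in which the bonds change the electronic energy at B3LYP-D3(BJ)/def2-SVP in the gas phase is 35.9 kcal/mol above the minimum at the reactant end of the path, with C9-C8 at 2.26 Å (bond order 0.37), C4-C7 at 2.26 Å (0.37).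

How high is the climb? The calculation arrives at a barrier in electronic energy above the minimum at the reactant end of the path at B3LYP-D3(BJ)/def2-SVP in the gas phase that comes to 35.9 kcal/mol. Beside it stands a barrier in electronic energy above the minimum at the reactant end of the path at ωB97M-V/def2-TZVP//B3LYP-D3(BJ)/def2-SVP in the gas phase that comes to 44.4 kcal/mol. As for the height, the blind forecast of 34.0 kcal/mol for the barrier in electronic energy above the minimum at the reactant end of the path at B3LYP-D3(BJ)/def2-SVP in the gas phase came out 1.9 kcal/mol too low, which counts as a hit.

What about the sequence of C4-C7 and C9-C8 along the stretch? C4-C7 is half changed at 42% of the stretch of the path in which the bonds change, and C9-C8 is half changed at 59% of that stretch. The blind forecast that C4-C7 would change before C9-C8 along the path has the numbers leaning its way: they put C4-C7 ahead, though not by enough on every measure for a firm call.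

And the number of stages? The forecast that the path would run in one stage holds: the path runs in one stage.

Next look at the same two bonds on the other side of the top: at 99% of the stretch of the path in which the bonds change the electronic energy at B3LYP-D3(BJ)/def2-SVP in the gas phase is 11.5 kcal/mol above the minimum at the reactant end of the path, with C9-C8 at 1.63 Å (bond order 0.92), C4-C7 at 2.71 Å (0.03).

At 99% of that stretch the path is not yet at its end: the energy there lies 15.9 kcal/mol above the minimum at the product end of the path. The step has a reaction energy of -4.4 kcal/mol in electronic energy between the minima at the two ends of the path at B3LYP-D3(BJ)/def2-SVP in the gas phase.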